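`COC(=O)[N-:7][N+:6](C)=[CH2:9].COCC[C:8]#[CH:4]>>COCC[C:8]1=[CH:4][CH2:9][N:6](C)[N:7]1C(=O)OC`

`COC(=O)[N-:7][N+:6](C)=[CH2:9].c1coc(C[C:8]#[CH:4])n1>>COC(=O)[N:7]1[N:6](C)[CH2:9][CH:4]=[C:8]1Cc1ncco1`

The two reactions shown share their class: either one, taken from left to right as drawn, is a 1,3-dipolar cycloaddition of an azomethine imine to an alkyne.

The single change between the two structures lies in the alkyne: the methoxymethyl member carries a methoxymethyl group where the oxazol-2-yl member carries an oxazol-2-yl group. In each member the left-hand side holds two separate molecules. One is the same azomethine imine in both: C9, a methylene carbon, is double-bonded to N6, which bears a methyl group and a formal positive charge; N6 is bonded to N7, which bears a formal negative charge and a methoxycarbonyl group. The other is the alkyne, with a hydrogen on C4 and a side chain on C8. The right-hand side of each member is one molecule without formal charges, built around a five-membered ring. That ring runs from C8 through C4, C9, N6 and N7 back to C8. The right-hand side has two bonds that the left-hand side lacks, C9-C4 and N7-C8. C9-N6, a double bond on the left, is a single bond on the right; C4-C8, a triple bond on the left, is a double bond on the right. No bond of the left-hand side is gone. The side chain on C8 begins with a methylene carbon, and the changed group stands on that carbon, on both sides of each reaction. It therefore stands on neither C8 nor C4: one methylene carbon lies between the group and C8.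

Both reaction energies are defined alike: the difference between the separate, relaxed molecules of the two sides, with the left-hand side subtracted; the level B3LYP-D3(BJ)/def2-SVP and the gas phase are common to the four reaction energies; which member has the lower, that is the more negative, reaction energy is said only for differences above 1.0 kcal/mol; structures are not part of the comparison: reactants and products are those of B3LYP-D3(BJ)/def2-SVP, and so are the harmonic frequencies; free energy is meant at 298.15 K, with each molecule as an ideal gas at 1 atm; both reactions join two molecules into one; the entropy lost with the free motion of two molecules enters only the free energy, with a plus sign.

The methoxymethyl member has a reaction energy of -68.9 kcal/mol in electronic energy, the oxazol-2-yl member one of -72.1 kcal/mol; the two differ by 3.2 kcal/mol, with the oxazol-2-yl member the lower.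

Taken in free energy, the reaction energy is -50.7 kcal/mol in the methoxymethyl member's case and -53.2 kcal/mol in the oxazol-2-yl member's; the two differ by 2.5 kcal/mol, with the oxazol-2-yl member the lower.

The oxazol-2-yl member's reaction energy less the methoxymethyl member's equals the energy of an exchange on paper, in which the oxazol-2-yl member's reaction runs forwards and the methoxymethyl member's backwards.

Between electronic energy and free energy the shifts in reaction energy are +18.2 kcal/mol for the methoxymethyl member, +18.9 kcal/mol for the oxazol-2-yl member; the difference between the two changes by 0.7 kcal/mol, from -3.2 kcal/mol to -2.5 kcal/mol.

For this class the count runs over 263 pairs, which draw on 257 reactions: signs aside, the median is 18.0 kcal/mol for a reaction energy's shift and 0.5 kcal/mol for a difference's change, and 1.0 kcal/mol bounds the change in eight pairs out of ten; 197 pairs can be ranked in electronic energy, and in free energy the ranking is unchanged in 194, reversed in none and lost, as too close, in 3; the pairs counted for the class include this pair.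

Looking ahead to the next pair of this class, take the difference in free energy to be its value in electronic energy: within 1.0 kcal/mol of that value eight times out of ten; of the 197 ranked pairs the ranking survives in 194; for a single reaction energy the median shift is 18.0 kcal/mol: at least twice a difference's 0.5 kcal/mol; agreement between the two settings is counted; the accuracy of the harmonic treatment is a separate matter.

This pair: a change of 0.7 kcal/mol in the difference, within the 1.0 kcal/mol that covers eight pairs in ten; the ranking is the same both times: the oxazol-2-yl member lies lower in electronic energy and in free energy.

How often such an estimate holds was counted on some computed cases of the class; for further cases it may hold less often.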